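Two bonds have to be made in `CC[C:8](C)=[C:3]=O.O=[C:7]=[CH:2]C(F)(F)F>>CC[C@:8]1(C)[C:3](=O)[C@@H:2](C(F)(F)F)[C:7]1=O`, C8-C7 and C3-C2, and the double bonds C8-C3 and C2-C7 each drop to a single bond. As drawn, from left to right, this step is a [2+2] cycloaddition of two ketenes to a cyclobutane-1,3-dione. One ketene, `CC[C:8](C)=[C:3]=O`, has an ethyl group and a methyl group on its end carbon C8, and its central carbon C3 carries the oxygen. The other ketene, `O=[C:7]=[CH:2]C(F)(F)F`, has one hydrogen and the trifluoromethyl group on its end carbon C2, and its central carbon C7 carries the oxygen. Each new bond joins the central carbon of one ketene to the substituted end carbon of the other: C7 to C8, and C3 to C2. In the product, `CC[C@:8]1(C)[C:3](=O)[C@@H:2](C(F)(F)F)[C:7]1=O`, the four-membered ring of carbon atoms runs C8, C3, C2, C7, with a carbonyl group at C3 and at C7. C8 and C2 are stereocentres in the product, each with its configuration specified in the drawing. All barriers rest on electronic energies from B3LYP-D3(BJ)/def2-SVP; the structures are the gas-phase ones throughout, and a solvent model is laid on them in single-point calculations; a barrier is counted from the separated molecules. The barrier of this step is 8.7 kcal/mol in the gas phase, 4.6 kcal/mol in a conductor-like polarizable continuum model of toluene: the change of medium shifts the barrier by -4.1 kcal/mol. Looking at all 51 counted steps of this class, the shifts centre on a median of -2.5 kcal/mol, with eight of ten inside -3.5 kcal/mol to -1.7 kcal/mol; this step, itself counted, lies below that span. For a further step that belongs to this class, take 2.5 kcal/mol off its barrier in the gas phase to estimate the one in the conductor-like model of toluene; that estimate has a margin of 1.0 kcal/mol, the span's greatest distance from the median; the margin is as wide as the shift scatters in the class and says nothing of a model's accuracy. For the step at hand, 8.7 kcal/mol less 2.5 kcal/mol gives 6.2 kcal/mol; the calculation in the conductor-like model of toluene gives 4.6 kcal/mol; the gap, 1.6 kcal/mol, lies outside the margin; had nothing been taken off, 4.1 kcal/mol would lie between the two.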